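`Fc1cccc([C:7]#[CH:9])c1.C[B:3](C)[Cl:8]`

What barrier and what reaction energy do four levels of theory give for one step, and how far does each barrier lie from the value at the level of the geometry?

In the alkyne, C7 carries a benzene ring with a fluorine atom on it and C9 carries a hydrogen atom; in the boron compound, B3 carries two methyl groups and Cl8. The step as drawn is `Fc1cccc([C:7]#[CH:9])c1.C[B:3](C)[Cl:8]>>C[B:3](C)/[CH:9]=[C:7](/c1cccc(F)c1)[Cl:8]`. As drawn, from left to right, this step is a haloboration of an alkyne, boron and the halogen adding to one side over four centres. Reading the two sides, C9-B3 forms, C7-Cl8 forms and B3-Cl8 breaks. Boron ends up on C9 and chlorine on C7, the carbon that holds the ring.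

The saddle point and the minima on both sides were optimised at B3LYP-D3(BJ)/def2-SVP. Every other level in this answer is a single point on those geometries. Three things are open: how high is the barrier at each level, what reaction energy does each level give, and how far does each barrier lie from the one at the geometry's own level? Energies are given in electronic energy at B3LYP-D3(BJ)/def2-SVP in the gas phase and a barrier is counted from the separated molecules, unless something else is named. The step has a barrier that comes to 11.9 kcal/mol in electronic energy above the separated molecules at B3LYP-D3(BJ)/def2-SVP in the gas phase.

The single points come next, on the same structures. The first of them gives a barrier that comes to 16.4 kcal/mol in electronic energy above the separated molecules at M06-2X/6-31G(d)//B3LYP-D3(BJ)/def2-SVP in the gas phase. The second gives a barrier that comes to 11.8 kcal/mol in electronic energy above the separated molecules at PBE0-D3(BJ)/def2-TZVP//B3LYP-D3(BJ)/def2-SVP in the gas phase. The third brings a barrier that comes to 17.0 kcal/mol in electronic energy above the separated molecules at ωB97X-D/6-311+G(d,p)//B3LYP-D3(BJ)/def2-SVP in the gas phase.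

What do the two sides of the step give as separate molecules? The geometry's own level has a reaction energy that comes to -14.7 kcal/mol in electronic energy between the separate, relaxed molecules of the two sides at B3LYP-D3(BJ)/def2-SVP in the gas phase. The first single point has a reaction energy that comes to -13.0 kcal/mol in electronic energy between the separate, relaxed molecules of the two sides at M06-2X/6-31G(d)//B3LYP-D3(BJ)/def2-SVP in the gas phase. The second yields a reaction energy that comes to -15.7 kcal/mol in electronic energy between the separate, relaxed molecules of the two sides at PBE0-D3(BJ)/def2-TZVP//B3LYP-D3(BJ)/def2-SVP in the gas phase. The third brings a reaction energy that comes to -11.3 kcal/mol in electronic energy between the separate, relaxed molecules of the two sides at ωB97X-D/6-311+G(d,p)//B3LYP-D3(BJ)/def2-SVP in the gas phase.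

How far, then, does each barrier lie from the geometry's own value? For the first single point, set against B3LYP-D3(BJ)/def2-SVP, M06-2X/6-31G(d)//B3LYP-D3(BJ)/def2-SVP raises the barrier, counted from the separated molecules, by 4.5 kcal/mol; both barriers are in electronic energy in the gas phase. Turning to the second, set against B3LYP-D3(BJ)/def2-SVP, PBE0-D3(BJ)/def2-TZVP//B3LYP-D3(BJ)/def2-SVP moves the barrier, counted from the separated molecules, by 0.1 kcal/mol: the two values count as about the same; both barriers are in electronic energy in the gas phase. And for the third, set against B3LYP-D3(BJ)/def2-SVP, ωB97X-D/6-311+G(d,p)//B3LYP-D3(BJ)/def2-SVP raises the barrier, counted from the separated molecules, by 5.1 kcal/mol; both barriers are in electronic energy in the gas phase.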